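What does swapping one hydrogen of the diene for a nitro group do to this ring closure?

The hydrogen member: `[CH2:9]=[CH:5][CH:4]=[CH2:6].Fc1ccc(C[CH:8]=[O:3])cc1>>Fc1ccc(C[C@H:8]2[CH2:9][CH:5]=[CH:4][CH2:6][O:3]2)cc1`. The nitro member: `O=[N+]([O-])/[CH:6]=[CH:4]/[CH:5]=[CH2:9].Fc1ccc(C[CH:8]=[O:3])cc1>>O=[N+]([O-])[C@@H:6]1[CH:4]=[CH:5][CH2:9][C@H:8](Cc2ccc(F)cc2)[O:3]1`.

Read the labels across both. The aldehyde is the same in each, with C8 as its carbon and O3 as its oxygen. Two bonds form: C9-C8 and C6-O3. In the same step C9-C5 and C4-C6 drop to single bonds, C5-C4 rises to a double bond, and C8-O3 drops to a single bond. The product has a six-membered ring holding one oxygen. The nitro group sits directly on C6, an atom that gains a bond, and C9 at the other end of the diene carries no group in either member.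

Open points: how high is the barrier with the group in place, what happens at C6, what happens at C9, and where does the step end?

Energy convention for these notes: what follows is electronic energy at ωB97M-V/def2-TZVP on geometries from B3LYP-D3(BJ)/def2-SVP in the gas phase, with each barrier counted from the separated molecules, wherever nothing else is named. On the barrier itself, from the hydrogen member to the nitro member the barrier in electronic energy above the separated molecules at ωB97M-V/def2-TZVP//B3LYP-D3(BJ)/def2-SVP in the gas phase goes up by 1.2 kcal/mol, from 24.4 kcal/mol to 25.6 kcal/mol.

Now the transition states. One more convention for what comes next: the charges are IAO charges and the bond orders are of Wiberg's kind, in the IAO basis, at B3LYP-D3(BJ)/def2-SVP. The optimised structures have C9-C8 at 2.02 Å and C6-O3 at 2.06 Å at the transition state of the hydrogen member, and C9-C8 at 1.97 Å and C6-O3 at 2.04 Å at the transition state of the nitro member.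

Start at the carbon that carries the group, with C6-O3, and then take the atoms around it. The two members are about the same in the C6-O3 distance, the charge on C9, the charge on C8 and the charge on O3, all at the transition state.

Then the bond at the other end of the diene, where the group is absent. C9-C8 at the transition state of the nitro member, 1.97 Å, is shorter than that bond at the transition state of the hydrogen member, 2.02 Å.

Which of the two new bonds has come further in the nitro member? C9-C8 is further along than C6-O3 at the transition state of the nitro member.

Where do the saddle points sit along the path? The transition state is central in both members.

And the charge on C6 itself, the atom with the change on it? The charge on C6 at the transition state of the hydrogen member, -0.13 e, is more negative than that at the transition state of the nitro member, 0.03 e.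

Where does the step end? The reaction energy in electronic energy between the separate, relaxed molecules of the two sides at ωB97M-V/def2-TZVP//B3LYP-D3(BJ)/def2-SVP in the gas phase for the hydrogen member, -28.5 kcal/mol, is higher than that for the nitro member, -29.8 kcal/mol.

Last, the barriers from the geometry calculation, to set beside the pair above. The hydrogen member has a barrier for the hydrogen member of 17.7 kcal/mol in electronic energy above the separated molecules at B3LYP-D3(BJ)/def2-SVP in the gas phase. The nitro member has a barrier for the nitro member of 18.7 kcal/mol in electronic energy above the separated molecules at B3LYP-D3(BJ)/def2-SVP in the gas phase.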